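`C[C:5](C)=[C:6]=O.C[C:1]#[C:7]c1ccco1>>C[C:5]1(C)[C:6](=O)[C:7](c2ccco2)=[C:1]1C`

`C[C:5](C)=[C:6]=O.CO[C:7]#[C:1]C>>CO[C:7]1=[C:1](C)[C:5](C)(C)[C:6]1=O`

One class holds both reactions shown: taken from left to right as drawn, either one is a [2+2] cycloaddition of a ketene with an alkyne to a cyclobutenone.

Both reactions have the same ketene on the left-hand side, `C[C:5](C)=[C:6]=O`, whose C5 carries two methyl groups and whose C6 carries the oxygen. Its partner in each case is an alkyne with a methyl group on C1: `C[C:1]#[C:7]c1ccco1` in the 2-furyl member and `C[C:1]#[C:7]OC` in the methoxy member. The right-hand side of each reaction is one molecule, a cyclobutenone: `C[C:1]1=[C:7](c2ccco2)[C:6](=O)[C:5]1(C)C` in the 2-furyl member and `CO[C:7]1=[C:1](C)[C:5](C)(C)[C:6]1=O` in the methoxy member. Its ring has four atoms. In both reactions the right-hand side has two bonds that the left-hand side lacks: C5-C1 and C6-C7. C5-C6 drops to a single bond, and C7-C1 drops from a triple to a double bond. The one group that is changed stands on C7: a 2-furyl group, bound through a ring carbon, in the 2-furyl member, and a methoxy group, bound through its oxygen, in the methoxy member. On each side the group sits directly on an atom whose bonds change: on the left-hand side on the alkyne carbon C7, on the right-hand side on the ring carbon C7, which is bonded to C6 and C1.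

Neither the kind of energy nor the level changes: each number is an electronic reaction energy at B3LYP-D3(BJ)/def2-SVP; lower means further towards the negative; at 1.0 kcal/mol or less apart, two reaction energies are too close to call; a reaction energy is, for both members, the difference between the separate, relaxed molecules of the two sides, left-hand side subtracted from right-hand side; reactants and products keep their gas-phase structures, and the solvent model is applied to these in a single-point calculation.

In the gas phase the 2-furyl member shows a reaction energy of -49.5 kcal/mol, the methoxy member one of -56.7 kcal/mol, so that the methoxy member lies 7.2 kcal/mol lower.

In a conductor-like polarizable continuum model of toluene, -49.2 kcal/mol is computed as the reaction energy of the 2-furyl member, -56.4 kcal/mol as that of the methoxy member: a difference of 7.2 kcal/mol, and the methoxy member lies lower.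

The methoxy member's reaction energy less the 2-furyl member's equals the energy of an exchange on paper, in which the methoxy member's reaction runs forwards and the 2-furyl member's backwards.

The step from the gas phase to the conductor-like model of toluene changes the reaction energy of the 2-furyl member by +0.3 kcal/mol and that of the methoxy member by +0.3 kcal/mol: the difference stays at -7.2 kcal/mol, the same to the tenth.

In this class, where 63 pairs of 55 reactions are counted, by size, reaction energies shift by 0.5 kcal/mol in the median and differences change by 0.3 kcal/mol; eight in ten differences change by no more than 0.9 kcal/mol; a lower member is named in the gas phase in 57 pairs; in the conductor-like model of toluene that member stays lower in 54, gives way in none, and the call is too close in 3; this pair was itself counted.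

In the case of one more pair from this class, carry the difference in the gas phase over unchanged; eight times out of ten the difference in the conductor-like model of toluene lies within 0.9 kcal/mol of that; the ranking is kept in 54 of 57 ranked pairs; for a single reaction energy the median shift is 0.5 kcal/mol, above the difference's 0.3 kcal/mol yet under two times that; whether the continuum model is right in itself, these counts do not say.

In this pair the difference is the same to the tenth at both settings, within the rule's 0.9 kcal/mol; the methoxy member stays the lower member, in the gas phase and in the conductor-like model of toluene.

How often such an estimate holds was counted on some computed cases of the class; for further cases it may hold less often.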